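Made and broken in `[H]/N=[C:7]1\OC[C@@H:5]1[NH2:8]>>[H]/N=[C:7]1\OC[CH-:5][NH2+:8]1`: N8-C7 forms and C5-C7 breaks. Sorted by what happens to the bonds, this step stands with steps that start from one molecule, from two public data sets, recomputed alike, in which likewise a carbon-nitrogen bond forms and a carbon-carbon bond breaks. Membership goes by the changing bonds and by which of them share an atom, not by what else the molecule bears; the largest member has 10 non-hydrogen atoms.

The reactant is a neutral molecule built on a four-membered ring of three carbons and one oxygen. Going round the ring, C7 is bonded to the ring oxygen, the oxygen to a methylene carbon, the methylene carbon to C5, and C5 directly to C7. C7 is an imine carbon: beyond its two ring bonds, it has a double bond to an exocyclic nitrogen bearing one hydrogen. C5 is a stereocentre as drawn, with one hydrogen and the primary amino group N8 beyond its two ring bonds. N8 stands outside the ring, and C5 is the atom that N8 and C7 share as a neighbour, so C7 passes from C5 to N8 in this step.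

The product has a five-membered ring of C7, N8, C5, the methylene carbon and the oxygen. N8 is now a ring atom between C5 and C7, bearing two hydrogens and a formal positive charge. C5 bears one hydrogen and a formal negative charge, and its stereocentre is gone. C7 now has N8 and the oxygen as ring neighbours.

Both barriers are electronic energies in the gas phase, counted from the minimum at the reactant end of the path, on geometries from B3LYP-D3(BJ)/def2-SVP. This step's barrier is 65.2 kcal/mol at B3LYP-D3(BJ)/def2-SVP and 65.8 kcal/mol at ωB97M-V/def2-TZVP: it moves by +0.6 kcal/mol. In its class, 297 steps computed alike, the same change comes to -1.9 kcal/mol in the median and to between -5.2 kcal/mol and +5.7 kcal/mol in eight of ten: this step lies inside that span. The class's median move, -1.9 kcal/mol, is smaller than the allowance, so it is the allowance that counts; for a next step of this class computed alike, add the class's median to its barrier at B3LYP-D3(BJ)/def2-SVP and allow 7.6 kcal/mol either way for the barrier at ωB97M-V/def2-TZVP: in the class itself that held for eight of ten or more of the steps. With nothing added this step's barriers at B3LYP-D3(BJ)/def2-SVP and at ωB97M-V/def2-TZVP lie 0.6 kcal/mol apart; once the median is added the distance is 2.5 kcal/mol (the sum: 63.3 kcal/mol): within the allowance; here the barrier at B3LYP-D3(BJ)/def2-SVP taken as it is lies nearer than the sum. This step belongs to the 297 steps counted.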